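`C[C@@H:5]1[CH:7]=[C:4](C2CC2)[O:6]1`

The bonds to look at run among O6, C5, C4 and C7, and you can read all of them off this reaction: `C[C@@H:5]1[CH:7]=[C:4](C2CC2)[O:6]1>>C/[CH:5]=[CH:7]/[C:4](C1CC1)=[O:6]`. As drawn, from left to right, this step is a four-electron ring opening of a 2H-oxete.

Take the left side to begin with. What do you see? A ring of four atoms, C5, C7, C4 and O6, in which O6 is bonded to both C5 and C4 and a double bond joins C4 and C7. And what sits on those atoms? C5 is the one saturated carbon of the ring. It carries a methyl group and one hydrogen, and it is a stereocentre, drawn with a defined configuration. C7 carries one hydrogen. C4 carries a cyclopropyl group, whose three carbons stand outside the ring. O6 carries nothing beyond its two ring bonds.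

Now, what has to change? You have one bond to break and none to make from scratch: O6-C5 breaks, and the ring is lost with it. The other three bonds stay in place and change their order. O6-C4 rises to a double bond. C7-C5 rises to a double bond. C4-C7 drops to a single bond.

What do you have on the right, then? An open chain. It is a ketone, with O6 as the carbonyl oxygen on C4, next to the cyclopropyl group. The new alkene between C5 and C7 is drawn as E, with the methyl group on C5. The stereocentre at C5 is gone.

Barriers from the reactant at its lowest located minimum, in electronic energy, in the gas phase, on geometries optimised at B3LYP-D3(BJ)/def2-SVP. Between B3LYP-D3(BJ)/def2-SVP and ωB97M-V/def2-TZVP this step's barrier moves by +1.9 kcal/mol: from 24.2 kcal/mol to 26.1 kcal/mol. The class's own record, 206 steps computed alike: a median move of +3.3 kcal/mol, eight of ten from +2.5 kcal/mol to +4.7 kcal/mol: this step lies under the lower end of that span. In eight of ten or more of these steps the class's median, added to the barrier at B3LYP-D3(BJ)/def2-SVP, gave the barrier at ωB97M-V/def2-TZVP to within 1.4 kcal/mol: on a next step of the class computed alike allow for that much. On this step itself 24.2 kcal/mol with the median added gives 27.5 kcal/mol, 1.4 kcal/mol from the 26.1 kcal/mol at ωB97M-V/def2-TZVP: within that allowance.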